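Stand with me at the reactant end of the path, where every bond is still as drawn. The molecule is `Clc1ccccc1/[CH:3]=[CH:1]/[CH2:7][O:5][C:9]#[N:6]`. Read it from the right. The cyanate group hangs by its oxygen, O5, on the methylene carbon C7. C7 is joined to C1, and C1 is doubly bonded to C3, the carbon that carries the chlorophenyl ring. At the outer end of the cyanate group sits N6, triply bonded to C9.

Now look at the product, `Clc1ccccc1[C@H:3]([N:6]=[C:9]=[O:5])[CH:1]=[CH2:7]`. What has happened? The nitrogen has taken a place on C3, and the oxygen has left C7. So N6-C3 forms and O5-C7 breaks. The bonds between them shift as well. C7-C1 rises to a double bond, and C1-C3 drops to a single bond. C9-O5 rises to a double bond, while N6-C9 is drawn as a double bond in the product. Count the atoms that take part: C3, C1, C7, O5, C9, N6. At the transition state the reacting atoms form a ring of six atoms.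

That leaves you with questions the drawing cannot settle. Where on the path does the transition state lie? How high is it? And do N6-C3 and O5-C7 change at once, or one after the other?

Two conventions before we walk: the bond orders are of Wiberg's kind, in the IAO basis, and the level is B3LYP-D3(BJ)/def2-SVP in the gas phase and the energies are given in electronic energy, unless something else is named; a barrier is counted from the minimum at the reactant end of the path.

Keep your eye on two distances, nitrogen to C3 and oxygen to C7. Where do they stand at the start of the stretch? In the calculation, at 3% of the stretch of the path in which the bonds change the electronic energy at B3LYP-D3(BJ)/def2-SVP in the gas phase is 7.0 kcal/mol above the minimum at the reactant end of the path, with N6-C3 at 2.75 Å (bond order 0.03), O5-C7 at 1.59 Å (0.74).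

Next, look for the top. Where is it? The computed path says that the transition state lies at 31% of the stretch of the path in which the bonds change. What does the molecule look like there? You find that at 31% of the stretch of the path in which the bonds change the electronic energy at B3LYP-D3(BJ)/def2-SVP in the gas phase is 13.2 kcal/mol above the minimum at the reactant end of the path, with N6-C3 at 2.51 Å (bond order 0.15), O5-C7 at 2.08 Å (0.31).

How high is that as a barrier? The path's own level gives a barrier in electronic energy above the minimum at the reactant end of the path at B3LYP-D3(BJ)/def2-SVP in the gas phase that comes to 13.2 kcal/mol. A single-point energy on the same geometries yields a barrier in electronic energy above the minimum at the reactant end of the path at ωB97M-V/def2-TZVP//B3LYP-D3(BJ)/def2-SVP in the gas phase that comes to 18.4 kcal/mol.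

Now the question of sequence. Does either of the two bonds move before its partner? As for the order, along the path O5-C7 changes before N6-C3. You can pin each bond to its own mark: O5-C7 is half changed at 23% of the stretch of the path in which the bonds change, and N6-C3 is half changed at 66% of that stretch.

Is there a resting place somewhere between these marks? According to the calculation, the path runs in one stage.

Finally, walk on to the product end and look at the same two distances once again. There, at 100% of the stretch of the path in which the bonds change the electronic energy at B3LYP-D3(BJ)/def2-SVP in the gas phase is 13.2 kcal/mol below the minimum at the reactant end of the path, with N6-C3 at 1.52 Å (bond order 0.87), O5-C7 at 2.89 Å (0.01).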